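Five atoms make up the ring in which the bonds change at the saddle point of this step, and the labels of the reaction as drawn name them: `[CH2:4]=[N+:2]=[N-:7].[CH2:9]=[S:8]>>[CH2:4]1[N:2]=[N:7][CH2:9][S:8]1`. As drawn, from left to right, this step is a 1,3-dipolar cycloaddition of a diazo compound to a thiocarbonyl group.

The ring is C4, N2, N7, C9 and S8, and it draws its atoms from two small molecules. The diazo compound `[CH2:4]=[N+:2]=[N-:7]` is diazomethane, an open chain of three heavy atoms. C4 is a methylene carbon, double-bonded to N2, which carries the formal positive charge. N2 is double-bonded in turn to the terminal atom N7, which carries the formal negative charge. The thiocarbonyl partner `[CH2:9]=[S:8]` is thioformaldehyde, in which the methylene carbon C9 is double-bonded to S8.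

The substitution at the reacting atoms is the plainest that this class of structures allows. C4 and C9 each bear two hydrogens, and N2, N7 and S8 bear none. Neither partner carries an alkyl group, an aryl group or a heteroatom substituent on or next to these atoms, so every atom beyond the five reacting heavy atoms is a hydrogen on one of the two methylene carbons.

Two bonds form between the partners. C4-S8 forms between the diazo carbon and the sulfur, and N7-C9 forms between the terminal nitrogen and the thiocarbonyl carbon. Across the arrow, C4-N2 drops to a single bond, and S8-C9 drops to a single bond. N2-N7 is drawn as a double bond on both sides of the arrow. The formal charges of the left side are gone from the drawn product, which is neutral at every atom.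

All atoms of both partners stand in the product `[CH2:4]1[N:2]=[N:7][CH2:9][S:8]1`, a five-membered ring. S8 links the two methylene carbons, C4 is joined to N2, C9 is joined to N7, and the azo unit N2-N7 completes the ring. Each methylene carbon thus sits between the sulfur and one nitrogen.

At B3LYP-D3(BJ)/def2-SVP in the gas phase: electronic energies, counted from the complex of the two partners; a bond's progress is the share made of its change in Wiberg bond order between the path's two ends. 3.5 kcal/mol up to the saddle point, -29.7 kcal/mol from end to end of the path. The saddle point has C4-S8 at 2.48 Å (bond order 0.32) and N7-C9 at 2.29 Å (bond order 0.30). 27%: so far, on the mean, the two forming bonds have come at the saddle point; over 49 steps of the class, computed alike, the median is 31%, and the middle eight tenths run from 27% to 37%: this step lies at the lower edge of that span, within a point of its end. Up to a reaction energy of -23.1 kcal/mol, their median, these steps make up the more downhill half, with saddle points at a median of 28%; the other half at 36%: in this class the bonds have come less far at the saddle points of the more downhill steps; this step is of the more downhill half. Three classes, computed alike and ordered by their median reaction energies, each with that median and, behind it, the median of how far the bonds have come at its saddle points: a 1,2-shift of hydrogen in a singlet carbene, 127 steps: -55.2 kcal/mol, 48%; this step's class, 49 steps: -23.1 kcal/mol, 31%; a [1,7]-sigmatropic hydrogen shift, 344 steps: -0.8 kcal/mol, 50%. In this step's class the bonds have come within 6 points of the class's median in eight of ten or more of the steps: so much to allow for on a next step of the class; less far the more downhill that next step is. For steps of this kind the more reliable ωB97M-V/def2-TZVP puts the reaction energy about 8 kcal/mol lower than B3LYP-D3(BJ)/def2-SVP does, which would make it about -38 kcal/mol for this step. At ωB97M-V/def2-TZVP the median reaction energy for this step's class would be about -31 kcal/mol in place of -23.1 kcal/mol.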